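Problem. For the rearrangement `C[C:3](C)([C:7](N)=[O:2])[NH:8]O>>C[C:3]1(C)[O:2][C:7]1(N)[NH:8]O`, how high is the barrier, and which of the two forming bonds, N8-C7 or C3-O2, is further along at the transition state? The convention for the answer is this: unless something else is named, an energy here is an electronic energy at B3LYP-D3/TZVP in the gas phase, and a barrier is counted from the reactant as the data set optimised it on its own. Bond orders and charges are ours, at B3LYP-D3(BJ)/def2-SVP on the geometries of the RGD1 data set; the energies are that set's own, at B3LYP-D3/TZVP; the set assigned the saddle point to this reaction with a trained classifier, and it reports no path followed from it at a DFT level.

Solution. Read the structures as drawn. In the reactant `C[C:3](C)([NH:8]O)[C:7](N)=[O:2]`, C3 is a carbon with two methyl groups, the hydroxylamino nitrogen N8 and the amide carbon C7. C7 carries an amino group and a double bond to O2. In the product `C[C:3]1(C)[O:2][C:7]1(N)[NH:8]O`, C3, O2 and C7 make a three-membered ring, and N8 is bonded to C7. Between the two pictures, C3-N8 breaks, N8-C7 forms and C3-O2 forms. C7-O2 drops to a single bond. The four reacting atoms C3, N8, C7 and O2 form a ring of four at the saddle point. No atom leaves the molecule, and the product is one molecule.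

What does a solver have to decide? How high the saddle point lies, and where the nitrogen stands between its two carbons.

On the energy, the forecaster reasoned that the step gives up the conjugation of the amino lone pair with the carbonyl group. The forecaster argued that the product, a small ring whose carbon bears three heteroatoms, should lie above the open amide. With no acid or base to help, it expected a costly step.

On the geometry, the forecaster inferred that such a costly product should go with a late transition state. It expected the bond from nitrogen to its old carbon to be substantially broken. It pictured the nitrogen bridging the two carbons almost symmetrically, and it thought the nitrogen would be slightly closer to its destination.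

Now the energies. The calculation gives a 39.1 kcal/mol reaction energy in electronic energy at B3LYP-D3/TZVP in the gas phase (between the molecules of the two sides, each as the data set optimised it on its own). For the climb it gives a barrier of 80.4 kcal/mol in electronic energy at B3LYP-D3/TZVP in the gas phase (above the reactant as the data set optimised it on its own). On the barrier: the blind forecast of 58.0 kcal/mol for the barrier in electronic energy at B3LYP-D3/TZVP in the gas phase (above the reactant as the data set optimised it on its own) was 22.4 kcal/mol too low. For the back reaction the calculation gives a 41.4 kcal/mol reverse barrier in electronic energy at B3LYP-D3/TZVP in the gas phase (above the product as the data set optimised it on its own).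

Next the position of the nitrogen. The calculated saddle point has 1.55 Å for N8-C7 and 2.29 Å for C3-O2 and 2.22 Å for C3-N8 at the transition state. On the bond to the amide carbon: the forecast of 1.95 Å for N8-C7 was 0.40 Å too long. On the bond to the dimethyl carbon: the forecast of 2.05 Å for C3-N8 was 0.17 Å too short.

The last question is how far each bond has changed, and for that a definition is needed: charges are IAO charges and bond orders are Wiberg bond orders in the IAO basis, at B3LYP-D3(BJ)/def2-SVP on the data set's geometries. For the two bonds of the nitrogen, N8-C7 stands at 80% of its change in bond order at the transition state, and C3-N8 stands at 76% of its change in bond order. For the ring closure by oxygen, C3-O2 stands at 21% of its change in bond order. The carbonyl bond shows a C7-O2 bond order of 1.24. The charges at the two ends of the closing bond are -0.66 e on O2 and 0.26 e on C3. Comparing the two forming bonds, the bond order of C3-O2 at the transition state, 0.24, is smaller than that of N8-C7, 0.77.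

In short: a barrier of 80.4 kcal/mol in electronic energy at B3LYP-D3/TZVP in the gas phase (above the reactant as the data set optimised it on its own); N8-C7 further along than C3-O2 at the transition state.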